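What did the forecaster have to go on? I start there. It had the two drawn structures, the list of bonds that change, the boat shape that was asked for, the level and the medium. It had no energy, no length and no bond order. Everything else had to come from reading the drawing.

So I read the drawing myself. The reactant is `CN(C)[C:4]([O:5][C@@H:2](CC#N)[CH:7]=[CH2:3])=[CH2:1]`. The product is `CN(C)[C:4](=[O:5])[CH2:1][CH2:3]/[CH:7]=[CH:2]/CC#N`. O5 links C4 to C2. C4 carries the dimethylamino group and is double-bonded to the methylene C1. C2 carries the cyanomethyl group and the vinyl unit made of C7 and C3. I walk around: O5, C4, C1, C3, C7, C2, and back to O5. That makes six reacting atoms in a ring. C1-C3 forms. O5-C2 breaks. C4-O5 rises to a double bond, and C2-C7 rises to a double bond. C1-C4 drops to a single bond, and C7-C3 drops to a single bond. That much is bookkeeping.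

Now the forecast. The forecaster reasoned that the dimethylamino group on C4 pushes electron density toward C1. It reasoned that the same group would steady positive character on C4 as the carbon-oxygen bond stretches. The breaking bond should therefore already be long while the forming carbon-carbon bond is only weakly engaged. The forecaster thought the boat would keep both partial bonds somewhat longer than a chair would. For the barrier, the forecaster argued that the amino group should bring it down from that of a plain allyl vinyl ether. It expected the boat to add some of that back, since the two allyl-like fragments would be eclipsed. It also expected the dimethylamino group to come closer to the allyl unit in the boat. With both bonds partly engaged, the forecaster judged that the geometry would look like neither side, so it should be called central.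

That is the forecast. Now the optimised saddle point. I check what it is before I trust it: the boat structure has a single imaginary frequency of 456i cm-1, and the path runs in one stage.

Lengths come next. I take the forming bond. The optimised structure has C1-C3 at 2.49 Å at the transition state. On this distance, the forecast of 2.30 Å for C1-C3 came out 0.19 Å too short.

Then the breaking bond. At its starting point I find O5-C2 at 1.43 Å at the reactant end of the path. The saddle point shows O5-C2 at 1.87 Å at the transition state. The forecast of 2.05 Å for O5-C2 came out 0.18 Å too long.

Now the height. I need a convention for it: unless something else is named, an energy here is an electronic energy with zero-point energy at ωB97X-D/def2-TZVP on geometries from B3LYP-D3(BJ)/def2-SVP in the gas phase, and a barrier is counted from the reactant at its lowest located minimum. The climb comes out as a 23.6 kcal/mol barrier in electronic energy with zero-point energy above the reactant at its lowest located minimum at ωB97X-D/def2-TZVP//B3LYP-D3(BJ)/def2-SVP in the gas phase. For the energy, then: the blind forecast of 28.0 kcal/mol for the barrier in electronic energy with zero-point energy above the reactant at its lowest located minimum at ωB97X-D/def2-TZVP//B3LYP-D3(BJ)/def2-SVP in the gas phase came out 4.4 kcal/mol too high.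

The remaining question is where along the way the saddle point stands. How far have the two bonds come? A word on terms: by bond order is meant the Wiberg bond order in the IAO basis, by charge the IAO charge, at B3LYP-D3(BJ)/def2-SVP. I take them one at a time. C1-C3 has made 27% of its change in bond order at the transition state. O5-C2 has made 49% of its change in bond order. I also want one figure for the pair, and on average the two forming and breaking bonds stand at 38% of their change in bond order. As to the place of the saddle point, the blind forecast that the transition state would be central does not hold: this is an early transition state.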